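Two molecules stand on the reactant side of `Cl[C:8](=[CH2:3])[CH:7]=[O:1].CO[C:5](OC)=[CH2:4]>>CO[C:5]1(OC)[CH2:3][C:8](Cl)=[CH:7][O:1][CH2:4]1`. One is an aldehyde whose carbonyl carbon is joined to a chlorine-bearing alkene carbon with a terminal methylene group. The other is an alkene with a methylene end and a carbon that holds two methoxy groups. Two bonds form, C3-C5 and O1-C4, and a six-membered ring closes.

As to the names, partner A is `[CH2:3]=[C:8](Cl)[CH:7]=[O:1]`, which bears O1, C3, C7 and C8, and partner B is `[CH2:4]=[C:5](OC)OC`, which bears C4 and C5. In the calculation, where the path begins, the two partners lie side by side in one complex.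

In e, and in the order reactant end of the path, transition state, product end, the labelled atoms bear these IAO charges, at B3LYP-D3(BJ)/def2-SVP: C3 -0.25, -0.27, -0.28; C8 -0.05, -0.07, -0.10; C7 0.26, 0.12, 0.04; O1 -0.37, -0.40, -0.31; C5 0.38, 0.36, 0.40; C4 -0.46, -0.21, -0.06.

C7 is the aldehyde carbon, placed between the oxygen O1 and the chlorine-bearing carbon C8, and among the labelled atoms C7 has become more negative by 0.14 e on the way to the transition state, more than any other.

C4 is the methylene end of the dimethoxy alkene, the carbon that meets the aldehyde oxygen, and among the labelled atoms C4 has become more positive by 0.25 e on the way to the transition state, more than any other.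

Bond by bond, the Wiberg order (IAO basis, at B3LYP-D3(BJ)/def2-SVP) at the reactant end of the path, the transition state, the product end: C3-C5 0.00, 0.44, 0.95; O1-C4 0.01, 0.42, 0.95; C8-C7 1.01, 1.37, 1.76; C3-C8 1.84, 1.36, 1.02; C7-O1 1.88, 1.45, 1.08; C5-C4 1.73, 1.30, 0.95.

For the new carbon-carbon bond C3-C5 and the new carbon-oxygen bond O1-C4, the bonds that form or break have come about equally far at the transition state: between 43% and 46% of their change in bond order.

The chloro aldehyde and the dimethoxy alkene both change shape on the way to the saddle point, and to reach their shapes at the transition state the two partners need about as much electronic energy at B3LYP-D3(BJ)/def2-SVP in the gas phase: partner A 20.4 kcal/mol, partner B 20.4 kcal/mol. Across the two forming bonds the calculation finds an electronic interaction energy of -13.6 kcal/mol between the two distorted partners at the transition state at B3LYP-D3(BJ)/def2-SVP in the gas phase.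

Reactant end of the path, transition state, product end: in that order, the sum of the Wiberg orders of the changing bonds that end at one atom: C7 (C8-C7 and C7-O1): 2.89, 2.82, 2.84, all three within 0.10 of each other; C4 (O1-C4 and C5-C4): 1.74, 1.72, 1.90, the transition state's neither the lowest nor the highest of the three by as much as 0.10.

For the closing of the ring through C3-C5 and O1-C4 the computed result is a 35.8 kcal/mol barrier in electronic energy above the separated molecules at ωB97M-V/def2-TZVP//B3LYP-D3(BJ)/def2-SVP in the gas phase.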